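Question: how high is the barrier of the step below, and how far does that number differ from one level of theory to the next?

The step as drawn is `CC/[CH:5]=[CH:7]/[C:9](C)=[CH2:4].[CH2:3]=[CH2:1]>>CC[C@H:5]1[CH:7]=[C:9](C)[CH2:4][CH2:3][CH2:1]1`. Along the four-carbon chain of the first molecule, C5 carries an ethyl group and C9 carries a methyl group. C7 stands between them and bears only hydrogen, and C4 is a methylene end. In the second molecule, C3 and C1 are both methylene ends and carry no group at all. C4-C3 forms and C5-C1 forms, and a six-membered ring closes. In the same step C9-C7 rises to a double bond, C4-C9 drops to a single bond, C7-C5 drops to a single bond and C3-C1 drops to a single bond. The step drawn here, read from left to right, is a Diels-Alder reaction.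

At the saddle point the reacting atoms form a ring of six atoms. The saddle point and the minima on both sides were optimised at B3LYP-D3(BJ)/def2-SVP in the gas phase, and every other level here is a single point on those geometries. Three things are open. How high is the barrier at each level? What reaction energy goes with each level? And how far does each single point stand from the level of the geometries?

Unless something else is named, an energy here is an electronic energy at B3LYP-D3(BJ)/def2-SVP in the gas phase, and a barrier is counted from the separated molecules. The reference value for this comparison comes out as a 16.9 kcal/mol barrier in electronic energy above the separated molecules at B3LYP-D3(BJ)/def2-SVP in the gas phase. The first single point on the same structures gives a 24.3 kcal/mol barrier in electronic energy above the separated molecules at B3LYP/def2-SVP//B3LYP-D3(BJ)/def2-SVP in the gas phase. The second one gives a 16.1 kcal/mol barrier in electronic energy above the separated molecules at B3LYP-D3(BJ)/6-31G(d)//B3LYP-D3(BJ)/def2-SVP in the gas phase. Then comes a 15.1 kcal/mol barrier in electronic energy above the separated molecules at PBE0-D3(BJ)/def2-SVP//B3LYP-D3(BJ)/def2-SVP in the gas phase. The calculation next arrives at a 20.6 kcal/mol barrier in electronic energy above the separated molecules at ωB97X-D/def2-SVP//B3LYP-D3(BJ)/def2-SVP in the gas phase. The final single point brings a 23.5 kcal/mol barrier in electronic energy above the separated molecules at ωB97X-D/def2-TZVP//B3LYP-D3(BJ)/def2-SVP in the gas phase.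

Now the two ends of the step: how much energy separates the reactants from the ring? The reference value here is a reaction energy of -46.6 kcal/mol in electronic energy between the separate, relaxed molecules of the two sides at B3LYP-D3(BJ)/def2-SVP in the gas phase. The single points, taken in the same order, begin with a reaction energy of -40.3 kcal/mol in electronic energy between the separate, relaxed molecules of the two sides at B3LYP/def2-SVP//B3LYP-D3(BJ)/def2-SVP in the gas phase. Next stands a reaction energy of -47.2 kcal/mol in electronic energy between the separate, relaxed molecules of the two sides at B3LYP-D3(BJ)/6-31G(d)//B3LYP-D3(BJ)/def2-SVP in the gas phase. The computed value then is a reaction energy of -56.7 kcal/mol in electronic energy between the separate, relaxed molecules of the two sides at PBE0-D3(BJ)/def2-SVP//B3LYP-D3(BJ)/def2-SVP in the gas phase. After that comes a reaction energy of -54.0 kcal/mol in electronic energy between the separate, relaxed molecules of the two sides at ωB97X-D/def2-SVP//B3LYP-D3(BJ)/def2-SVP in the gas phase. The series closes with a reaction energy of -47.1 kcal/mol in electronic energy between the separate, relaxed molecules of the two sides at ωB97X-D/def2-TZVP//B3LYP-D3(BJ)/def2-SVP in the gas phase.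

How far, then, does each single point stand from the reference barrier? Taking the levels in the same order once more, set against B3LYP-D3(BJ)/def2-SVP, B3LYP/def2-SVP//B3LYP-D3(BJ)/def2-SVP raises the barrier, counted from the separated molecules, by 7.4 kcal/mol, both in electronic energy in the gas phase. For the second single point, set against B3LYP-D3(BJ)/def2-SVP, B3LYP-D3(BJ)/6-31G(d)//B3LYP-D3(BJ)/def2-SVP moves the barrier, counted from the separated molecules, by 0.8 kcal/mol, which counts as about the same, both in electronic energy in the gas phase. Turning to the third, set against B3LYP-D3(BJ)/def2-SVP, PBE0-D3(BJ)/def2-SVP//B3LYP-D3(BJ)/def2-SVP lowers the barrier, counted from the separated molecules, by 1.8 kcal/mol, both in electronic energy in the gas phase. The fourth comes next: set against B3LYP-D3(BJ)/def2-SVP, ωB97X-D/def2-SVP//B3LYP-D3(BJ)/def2-SVP raises the barrier, counted from the separated molecules, by 3.8 kcal/mol, both in electronic energy in the gas phase. Finally, set against B3LYP-D3(BJ)/def2-SVP, ωB97X-D/def2-TZVP//B3LYP-D3(BJ)/def2-SVP raises the barrier, counted from the separated molecules, by 6.6 kcal/mol, both in electronic energy in the gas phase.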